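`O=S(=O)(c1ccc2c(c1)c(Nc1ccc(F)cc1)nn2C1CC1)[N:1]1[CH2:5][CH2:4][CH:2]([CH2:3]O)[CH2:7][CH2:6]1`

An arylsulfonyl group on N1 and a hydroxymethyl group on C2 sit next to the moving part, and the sulfonyl sulfur also carries an indazole bearing a cyclopropyl group and a fluoroanilino group. The whole molecule is `O=S(=O)(c1ccc2c(c1)c(Nc1ccc(F)cc1)nn2C1CC1)[N:1]1[CH2:5][CH2:4][CH:2]([CH2:3]O)[CH2:7][CH2:6]1`. The moving part is the saturated ring itself, traced through C6-C7-C2-C4-C5-N1, with N1 bonded back to C6. No bond forms or breaks: this is a piperidine ring moving out of its chair. In the chair, C3 on C2 is equatorial. The source of both geometries and energies is OrbMol v2, a neural network potential.

The forecaster started from the ordinary cost of taking a saturated ring out of its chair, both for the climb and for the boat-like form beyond it. The sulfonyl group, it reasoned, held N1 almost flat and stretched the bonds around it, which softened torsions about that atom and trimmed both costs a little, while atoms eclipsing near that end of the ring had less torsional strain to pay. The aryl sulfonyl unit was judged free of any real positional preference and able to rotate away from clashes. The hydroxymethyl group began equatorial on C2 with no strain to release, yet in the boat-like form C2 and N1 could become bow and stern, letting the hydroxyl reach toward a sulfonyl oxygen. Such a hydrogen bond across the ring could stabilise the end form in the gas phase, but its geometry looked strained and the scan might not fully reach it, so the forecaster counted only a small gain. The distant indazole and fluoroaniline parts were taken as passive, and the forecaster settled on a barrier just below the ordinary value and an end form somewhat above the start.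

The calculation follows the ring away from its starting form. The ring starts as a chair and ends as a boat-like form. The inverted chair lies beyond this step and was not calculated. The total pucker of the ring goes from 0.52 Å in the chair to 0.52 Å in the transition structure and to 0.70 Å in the boat-like form. The angle sum at N1 goes from about 355° in the chair to 356° at the saddle and to about 350° in the boat-like form. Gas-phase electronic energy is meant, measured from the starting form. The path begins with a climb of 9.9 kcal/mol to the saddle point. A single starting conformer stands behind the barrier. For the barrier the forecast stood at 9.5 kcal/mol, 0.4 kcal/mol too low. Counted from the start, the final form is 5.1 kcal/mol higher. The boat-like form then faces a barrier of 4.8 kcal/mol for the way back. The forecast of 4.5 kcal/mol for end minus start proved 0.6 kcal/mol too low. The potential imitates ωB97M-V with def2-TZVPD.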